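I take the drawing first: `CC[CH:3]=[N+:4]=[N-:9].CN(C)[C:1]#[C:7]C>>CC[C@H:3]1[N:4]=[N:9][C:7](C)=[C:1]1N(C)C`. The forecaster thought both molecules looked electron-rich. I keep that thought in mind and read the atoms myself. The step drawn here, read from left to right, is a 1,3-dipolar cycloaddition of a diazo compound to an alkyne. Partner A is `CC[CH:3]=[N+:4]=[N-:9]`, which bears C3, N4 and N9, and partner B is `C[C:7]#[C:1]N(C)C`, which bears C1 and C7.

C3 carries an ethyl group and one hydrogen. It is joined to N4, and N4 is joined to N9. In partner B, C1 and C7 share the triple bond. C1 carries the dimethylamino group and C7 carries a methyl group. Two bonds must form: C3-C1 and N9-C7. I walk around the product. C3 is joined to N4, N4 to N9, N9 to C7, C7 to C1 and C1 back to C3, so the ring has five atoms. C3-N4 drops to a single bond, and C1-C7 drops to a double bond.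

Now I go back to the forecaster and take its line of thought step by step. The forecaster reasoned that the dimethylamino group would polarize the triple bond strongly. It expected C1 to be the electron-poor carbon and C7 the electron-rich, nucleophilic one. In the forecaster's view, partner A should have its empty frontier orbital concentrated on N9. The forecaster argued that the filled orbital of partner B should meet that empty orbital. It concluded that the strongest bonding at the transition state would lie between N9 and C7. The forecaster expected N9-C7 to be the shorter of the two forming bonds and C3-C1 the longer.

What about the barrier? The forecaster judged both partners to be reactive, and it expected that to keep the barrier down. It thought two electron-rich partners would be a mismatch. That mismatch should lift the barrier somewhat, and counting from a complex of the two partners should do the same. And the position of the transition state? The forecaster reasoned that two pi bonds would become two sigma bonds as a ring closes. It expected a strongly exothermic step, and it concluded that the transition state should be central.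

I stop there and turn to the energies. What follows is electronic energy at ωB97X-D/def2-TZVP on geometries from B3LYP-D3(BJ)/def2-SVP in the gas phase, with each barrier counted from the complex of the two partners, wherever nothing else is named. In the calculation, level after level on the same structures (the saddle point and the minima on both sides, from B3LYP-D3(BJ)/def2-SVP), the barrier in electronic energy above the complex of the two partners in the gas phase reads 22.1 kcal/mol at B3LYP-D3(BJ)/def2-SVP, 24.5 kcal/mol at M06-2X/6-311+G(d,p), 25.7 kcal/mol at M06-2X/def2-TZVP, 24.1 kcal/mol at ωB97M-V/def2-TZVP and 26.5 kcal/mol at ωB97X-D/def2-TZVP. The blind forecast of 13.0 kcal/mol for the barrier in electronic energy above the complex of the two partners at ωB97X-D/def2-TZVP//B3LYP-D3(BJ)/def2-SVP in the gas phase was 13.5 kcal/mol too low.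

How far does a surrounding medium move that number? Going from the gas phase to the SMD (solvation model based on density) continuum model of acetonitrile at B3LYP-D3(BJ)/def2-SVP, in electronic energy, moves the barrier, counted from the complex of the two partners, by 0.4 kcal/mol: the two values count as about the same. With the other continuum, going from the gas phase to the SMD (solvation model based on density) continuum model of toluene at B3LYP-D3(BJ)/def2-SVP, in electronic energy, moves the barrier, counted from the complex of the two partners, by 0.5 kcal/mol: the two values count as about the same.

I commit to the path next. The path has a single stage. The step comes out with a reaction energy of -56.8 kcal/mol between the minima at the two ends of the path, in electronic energy at ωB97X-D/def2-TZVP//B3LYP-D3(BJ)/def2-SVP in the gas phase.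

Then the geometry of the saddle point. I start with the bond on the ethyl-bearing carbon. The optimised structure has C3-C1 at 2.34 Å at the transition state. The forecast of 2.45 Å for C3-C1 was 0.11 Å too long, which counts as a hit. I move to the other forming bond and read N9-C7 at 2.28 Å. The forecast of 2.15 Å for N9-C7 was 0.13 Å too short, which counts as a hit. The finished ring has C3-C1 at 1.51 Å at the product end of the path and N9-C7 at 1.42 Å.

Bond orders are my next measure: by bond order is meant the Wiberg bond order in the IAO basis, by charge the IAO charge, at B3LYP-D3(BJ)/def2-SVP. The new bonds show C3-C1 with a bond order of 0.27 at the transition state and N9-C7 with a bond order of 0.25. The bonds already on the drawing show C3-N4 with a bond order of 1.30, C1-C7 with a bond order of 2.38 and N4-N9 with a bond order of 2.27. What share of the change is that? C3-C1 stands at 27% of its change in bond order. N9-C7 stands at 22% of its change in bond order. The two forming bonds have made 25% of their change in bond order on average, with a synchronicity of 0.90 at the transition state. The blind forecast that the transition state would be central does not hold: this is an early transition state.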